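`CCOC(=O)C[C@:4]1([F:8])[N:5]=[N:3]1`

What can be trusted before any number is asked for? Only the drawing. C4 carries a fluorine atom and a methylene group, and that methylene group leads on to an ethyl ester. The ring in the reactant has three members. C4 is bonded to both N5 and N3, and those two nitrogens are joined to each other by a double bond. Drawn with its labels, the step is `CCOC(=O)C[C@:4]1([F:8])[N:5]=[N:3]1>>CCOC(=O)C[C:4][F:8].[N:5]#[N:3]`. The step drawn here, read from left to right, is a loss of dinitrogen from a diazirine to a carbene. Two bonds break, C4-N5 and C4-N3, and the pair N5 and N3 leaves as `N#N`. What stays behind is `CCOC(=O)C[C:4][F:8]`, in which C4 has two neighbours.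

Now the sceptic's questions. How high is the barrier of this step? From where is it counted? Does the figure stay put when the method changes? And where does the step end? None of these can be read off a drawing, and a barrier quoted with no terms attached says nothing. The terms are these: unless something else is named, barriers are counted from the reactant at its lowest located minimum and given in electronic energy, in the gas phase, at ωB97M-V/def2-TZVP//B3LYP-D3(BJ)/def2-SVP. The calculation finds a barrier of 37.0 kcal/mol in electronic energy above the reactant at its lowest located minimum at ωB97M-V/def2-TZVP//B3LYP-D3(BJ)/def2-SVP in the gas phase.

Is that the one possible starting point? One molecule stands on the left of the arrow. The path, however, has a minimum of its own at its reactant end, and that zero has to be examined too. From it the saddle point stands at a barrier of 36.5 kcal/mol in electronic energy above the minimum at the reactant end of the path at ωB97M-V/def2-TZVP//B3LYP-D3(BJ)/def2-SVP in the gas phase.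

Next, what depends on the method? Hold the geometries still and change only the energy evaluation: keeping the structures of the saddle point and of the minima on both sides as B3LYP-D3(BJ)/def2-SVP gave them, the barrier in electronic energy above the reactant at its lowest located minimum in the gas phase is 35.8 kcal/mol at B3LYP-D3(BJ)/def2-SVP, 40.7 kcal/mol at M06-2X/6-31G(d), 38.3 kcal/mol at ωB97X-D/def2-TZVP and 37.0 kcal/mol at ωB97M-V/def2-TZVP. Each figure can then be set against the method that produced the geometries. With B3LYP-D3(BJ)/def2-SVP as the reference, M06-2X/6-31G(d)//B3LYP-D3(BJ)/def2-SVP gives a barrier, counted from the reactant at its lowest located minimum, that is 4.9 kcal/mol higher, in electronic energy in the gas phase. Likewise, with B3LYP-D3(BJ)/def2-SVP as the reference, ωB97X-D/def2-TZVP//B3LYP-D3(BJ)/def2-SVP gives a barrier, counted from the reactant at its lowest located minimum, that is 2.5 kcal/mol higher, in electronic energy in the gas phase.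

What remains is the far end of the path. The calculation reports a reaction energy that comes to 10.1 kcal/mol in electronic energy between the minima at the two ends of the path at B3LYP-D3(BJ)/def2-SVP in the gas phase. The path ends with a reaction energy that comes to 5.2 kcal/mol in electronic energy between the minima at the two ends of the path at ωB97M-V/def2-TZVP//B3LYP-D3(BJ)/def2-SVP in the gas phase.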